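`CC(C)C[S@@:6](=O)[O:8][CH2:9][C:2]#[CH:7]`

The bonds change in a ring of five atoms, S6, O8, C9, C2 and C7, in the reaction `CC(C)C[S@@:6](=O)[O:8][CH2:9][C:2]#[CH:7]>>CC(C)C[S@:6](=O)([CH:7]=[C:2]=[CH2:9])=[O:8]`. The step drawn here, read from left to right, is a [2,3] rearrangement of a propargyl sulfinate to an allenyl sulfone. In the reactant, S6 carries an isobutyl group, a doubly bonded oxygen and O8. O8 links S6 to the methylene carbon C9, and C9 stands on the alkyne carbon C2, which is joined by a triple bond to the terminal carbon C7. Only hydrogens sit on C9 and C7, and the isobutyl group stands on S6, outside the ring. Reading the two drawings against each other, C7-S6 forms and C9-O8 breaks, so the propargyl chain ends up attached to sulfur through its other end. Around the ring, the drawn bonds shift as well: C2-C9 rises to a double bond, O8-S6 rises to a double bond, and the triple bond C7-C2 drops to a double bond. The product is therefore a sulfone carrying an allene.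

The bond orders are of Wiberg's kind, in the IAO basis and the charges are IAO charges, at B3LYP-D3(BJ)/def2-SVP. How long are the forming and breaking bonds at the saddle point, and which of them has come further? The optimised structure has 1.96 Å for C7-S6 and 1.55 Å for C9-O8 at the transition state. For comparison, the product has a C7-S6 distance of 1.81 Å at the product end of the path, and the reactant has a C9-O8 distance of 1.43 Å at the reactant end of the path. In terms of bond order, C7-S6 stands at 80% of its change in bond order at the transition state, while C9-O8 stands at 20% of its change in bond order. At the transition state, C7-S6 is further along than C9-O8. The other bonds of the ring carry a bond order of 1.17 for C2-C9 at the transition state and a bond order of 2.10 for C7-C2.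

Where between reactant and product does this structure lie? The two forming and breaking bonds have made 50% of their change in bond order on average. The saddle point is central.

Which of the atoms S6 and C7 gives up electrons on the way to the saddle point? The calculation places 1.21 e on S6 at the reactant end of the path and 1.61 e on S6 at the transition state. For the carbon partner it has -0.21 e on C7 at the reactant end of the path and -0.36 e on C7 at the transition state.

How high is the saddle point, and where does the step end? The setting, unless another is named: electronic energy, ωB97M-V/def2-TZVP//B3LYP-D3(BJ)/def2-SVP, the gas phase; a barrier is measured from the minimum at the reactant end of the path. The climb comes out as a barrier in electronic energy above the minimum at the reactant end of the path at ωB97M-V/def2-TZVP//B3LYP-D3(BJ)/def2-SVP in the gas phase that comes to 28.1 kcal/mol. At the far end of the step stands a reaction energy of -12.9 kcal/mol in electronic energy between the minima at the two ends of the path at ωB97M-V/def2-TZVP//B3LYP-D3(BJ)/def2-SVP in the gas phase.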